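Where, between the reactants and the ring, does the transition state of this step lie? Let us put the reaction on the board and read it slowly: `C/[N+:2]([CH2-:6])=[CH:4]/C#N.C[N:5]=[CH2:9]>>C[N:2]1[CH2:6][N:5](C)[CH2:9][C@H:4]1C#N`. As drawn, from left to right, this step is a 1,3-dipolar cycloaddition of an azomethine ylide to an imine. Partner A is `[CH2-:6]/[N+:2](C)=[CH:4]\C#N`, which bears N2, C4 and C6, and partner B is `[CH2:9]=[N:5]C`, which bears N5 and C9.

We start with what the drawing tells us. In partner A, N2 carries the formal positive charge and a methyl group, C6 is a methylene end with the formal negative charge, and C4 bears the cyano group. In partner B, N5 carries a methyl group and is doubly bonded to C9. Two new bonds have to form, C4-C9 and C6-N5. C9-N5 and N2-C4 each drop to a single bond. The product holds a ring of five atoms, and the cyano group stays on C4.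

That leaves us with some open questions. How long are the forming bonds at the saddle point? The optimised structure has 2.50 Å for C4-C9 and 2.09 Å for C6-N5 at the transition state. For comparison, the finished ring has C4-C9 measuring 1.56 Å at the product end of the path and C6-N5 measuring 1.45 Å.

We need a convention for the next question: charges are IAO charges and bond orders are Wiberg bond orders in the IAO basis, at B3LYP-D3(BJ)/def2-SVP. How far has each forming bond come? C4-C9 has covered 25% of the way to its product bond order at the transition state, and C6-N5 has covered 33% of the way to its product bond order. On average the two forming bonds stand at 29% of their change in bond order. On the way from reactants to ring, this is an early transition state. And what about the bonds already present in the partners? Here the calculation has C9-N5 with a bond order of 1.65 at the transition state and C6-N2 with a bond order of 1.40.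

Which partner gives electrons as the two approach each other? Partner A has given up 0.05 e of charge at the transition state, and partner B has taken up 0.05 e of charge at the transition state. Does anything stand between the complex and the ring along the path? The path runs in one stage.

Now we can ask how high the climb is and where it ends. Here the level is ωB97M-V/def2-TZVP//B3LYP-D3(BJ)/def2-SVP in the gas phase, energies are told in electronic energy with zero-point energy and a barrier is measured from the complex of the two partners, save where something else is named. The calculation gives an 8.5 kcal/mol barrier at ωB97M-V/def2-TZVP//B3LYP-D3(BJ)/def2-SVP in the gas phase, in electronic energy with zero-point energy, above the complex of the two partners. For the end of the step, we write down a -42.5 kcal/mol reaction energy at ωB97M-V/def2-TZVP//B3LYP-D3(BJ)/def2-SVP in the gas phase, in electronic energy with zero-point energy, between the minima at the two ends of the path.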